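How high is the barrier in this step? The step as drawn is `Cc1ccc(C(=CCCN2CC[C@@H]3[C@H](C2)[CH:2]3)c2ccc(C)s2)s1.N#C[CH:6]=[CH2:4]>>Cc1ccc(C(=CCCN2CC[C@@H]3[C@H](C2)[C@@H:2]3[CH2:4][CH:6]C#N)c2ccc(C)s2)s1`. As drawn, the step is an attack of a carbon radical on an alkene that carries an acceptor group.

Begin with the substrate. It has a three-membered carbon ring fused to a six-membered ring that holds the nitrogen. A chain on that nitrogen ends in an alkene carrying two methyl-substituted thiophene rings. C2 is the atom of the carbon ring that the nitrogen ring does not share; it carries one hydrogen and the unpaired electron. In the acrylonitrile, C4 is the methylene end of the double bond, and C6 carries one hydrogen and the cyano group.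

Now the bonds. C2-C4 forms, and no bond breaks as drawn. C4-C6 becomes a single bond, and in the product the unpaired electron sits on C6, next to the cyano group. Two questions come straight from this drawing. How far apart are C2 and C4 at the transition state? And how much has C4-C6 stretched there?

The optimised structures have C2-C4 measuring 2.38 Å at the saddle, against a C2-C4 distance of 1.51 Å in the path's last minimum. For the alkene bond, the calculation places a C4-C6 distance of 1.33 Å at the path's reactant end, a C4-C6 distance of 1.35 Å in the transition state and a C4-C6 distance of 1.49 Å at the end of the path.

That leaves the energy. For all that comes now, the zero is the partners' complex, in gas-phase electronic energy. Both geometries and energies were obtained with OrbMol v2, a neural network potential. This step has a barrier of 3.0 kcal/mol. And where does the step finish? It closes with a reaction energy of -40.3 kcal/mol, between the path's two minima. A single conformer and arrangement of the partners was followed, and a lower one may exist. The potential imitates ωB97M-V in def2-TZVPD.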